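`C[C:6]([O:10][CH2:15][CH3:2])=[O:7]`

All five members carry the same two-carbon chain, and the structures as drawn differ only in what is attached to it at position 10. In each, the hydrogen H2 sits on C2, C2 is bonded to C15, and C15 is bonded to the atom at position 10. The products contain ethene, `[CH2:2]=[CH2:15]`, in every case, so the chain gives up H2 at one end and the atom at position 10 at the other. The members fall into two groups by the size of the ring that the reacting atoms form. In the acetate, `C[C:6]([O:10][CH2:15][CH3:2])=[O:7]>>[CH2:2]=[CH2:15].C[C:6](=[O:10])[OH:7]`, C15 hangs on the ester oxygen O10, which is joined through C6 to the carbonyl oxygen O7. There H2-O7 forms, H2-C2 breaks and C15-O10 breaks, within a ring of six atoms. The xanthate `CS[C:8]([O:10][CH2:15][CH3:2])=[S:9]` has the same ring of six, with the thiocarbonyl sulfur S9 in the place of the carbonyl oxygen. In the other three members the atom that takes up H2 is an oxygen bonded directly to position 10, and the ring has five atoms. These are the methyl selenoxide `C[Se@:10]([CH2:15][CH3:2])=[O:12]`, the amine oxide `C[N+:10](C)([CH2:15][CH3:2])[O-:1]`, whose oxygen O1 is drawn with a formal negative charge, and the methyl sulfoxide `C[S@:10]([CH2:15][CH3:2])=[O:11]`.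

From the structures alone the forecaster expected the rings of five atoms to be the easier group. The forecaster reasoned that an oxide oxygen should be a better taker of the hydrogen than a carbonyl oxygen, and that the departing heteroatom should accept the developing negative character readily. Within that group the selenium member was expected to be lowest, because the forecaster thought its bond to carbon the longest and weakest and its bond to oxygen the most polarized. The amine oxide should come next, in the forecaster's view, since its oxygen would be a true anion and a powerful base. The sulfoxide was expected to lie above it, with an oxygen that the forecaster judged less basic. Among the rings of six atoms the forecaster reasoned that the thiocarbonyl sulfur would be the softer acceptor, and that the change from a carbon-sulfur to a carbon-oxygen double bond should come readily. The acetate was therefore expected to have the highest barrier of all.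

On the convention for energies: unless something else is named, an energy here is an electronic energy at M06-2X/def2-TZVP on geometries from B3LYP-D3(BJ)/def2-SVP in the gas phase, and a barrier is counted from the reactant at its lowest located minimum. At this level, the forecast that the barriers would rise in the order the methyl selenoxide member, the amine oxide member, the methyl sulfoxide member, the xanthate member and the acetate member holds: in rising order of the barrier: the methyl selenoxide member, 25.5 kcal/mol; the amine oxide member, 28.6 kcal/mol; the methyl sulfoxide member, 34.7 kcal/mol; the xanthate member, 47.3 kcal/mol; the acetate member, 55.0 kcal/mol. The calculation gives a range of 29.5 kcal/mol between the lowest and the highest value of the barrier in the series.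

How far have the bonds come at the saddle point? As to the measure, by bond order is meant the Wiberg bond order in the IAO basis, at B3LYP-D3(BJ)/def2-SVP. At this level the transition state is central in all five members. For the bond that takes up H2 the calculation gives, in rising order of the share of its change in bond order that the bond named has made at the transition state: the xanthate member, H2-S9, 36%; the methyl selenoxide member, H2-O12, 48%, and the acetate member, H2-O7, 49%, and the methyl sulfoxide member, H2-O11, 51%, and the amine oxide member, H2-O1, 52%, about the same. The five-membered rings look even at this level: H2-O11, H2-C2 and C15-S10 are about equally far along at the transition state of the methyl sulfoxide member, and H2-O1, H2-C2 and C15-N10 are about equally far along at the transition state of the amine oxide member. The xanthate stands apart in the calculation, where at the transition state of the xanthate member, C15-O10 is further along than H2-C2; its saddle point shows 1.79 Å for H2-S9 and 1.26 Å for H2-C2 and 2.07 Å for C15-O10 at the transition state of the xanthate member. For the acetate this level gives 1.28 Å for H2-O7 and 1.35 Å for H2-C2 and 1.97 Å for C15-O10 at the transition state of the acetate member.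

Now the reaction energies, which the calculation gives in rising order of the reaction energy in electronic energy between the separate, relaxed molecules of the two sides at M06-2X/def2-TZVP//B3LYP-D3(BJ)/def2-SVP in the gas phase: the methyl selenoxide member, 4.2 kcal/mol; the amine oxide member, 10.7 kcal/mol; the xanthate member, 16.4 kcal/mol; the methyl sulfoxide member, 19.5 kcal/mol; the acetate member, 20.7 kcal/mol. Which of two members has the lower one, taken pair by pair?

Among the five members, in nine of the ten pairs that differ in both, the lower barrier at M06-2X/def2-TZVP goes with the lower reaction energy between the separate, relaxed molecules of the two sides, in the other one with the higher.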